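In `CC[N+:8](=[CH2:6])[O-:3].C[CH:2]=[S:4]>>CC[N:8]1[CH2:6][S:4][C@H:2](C)[O:3]1`, the bonds to be made are C6-S4 and O3-C2. The step drawn here, read from left to right, is a 1,3-dipolar cycloaddition of a nitrone to a thiocarbonyl group. On the left stand two molecules. The nitrone carries an ethyl group and a formal positive charge on N8 and a formal negative charge on O3, and its C6 is a methylene end with two hydrogens. The thiocarbonyl compound has a methyl group and one hydrogen on C2, which is doubly bonded to S4. On the right stands one neutral molecule, a saturated five-membered ring of N8, C6, S4, C2 and O3. None of the connections between atoms is gone on the product side: C6-N8 drops to a single bond, and S4-C2 drops to a single bond. In the product, C6 is a ring methylene between N8 and S4, and C2, bonded to S4 and O3, is a stereocentre drawn in one configuration. The energies are electronic, in the gas phase; the geometries come from B3LYP-D3(BJ)/def2-SVP and stay the same at both levels; each reaction energy is taken between the separate, relaxed molecules of the two sides. At B3LYP-D3(BJ)/def2-SVP this step's reaction energy is -30.9 kcal/mol; at B3LYP-D3(BJ)/def2-TZVP it is -25.6 kcal/mol, a shift of +5.3 kcal/mol. Over 40 counted steps of this class, the shift has a median of +5.3 kcal/mol, eight of ten from +4.3 kcal/mol to +7.0 kcal/mol; this step, one of those counted, lies inside that span. On a further step of the class, the reaction energy at B3LYP-D3(BJ)/def2-TZVP is estimated as the one at B3LYP-D3(BJ)/def2-SVP plus 5.3 kcal/mol, with a margin of 1.7 kcal/mol (how far the span above reaches from its median); such a margin covers the move from one level to the other and says nothing of the error left at the second. On this step -30.9 kcal/mol plus 5.3 kcal/mol gives -25.6 kcal/mol, which is the value computed at B3LYP-D3(BJ)/def2-TZVP to the tenth.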